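Let us begin with what we can read off the board. Here are the two reactions as drawn: `F[C:9]([CH:5]=[CH2:1])=[CH2:2].Clc1ccccc1[CH:7]=[O:8]>>F[C:9]1=[CH:5][CH2:1][O:8][C@@H:7](c2ccccc2Cl)[CH2:2]1` and `F[C:9]([CH:5]=[CH2:1])=[CH2:2].FC(F)[CH:7]=[O:8]>>FC(F)[C@H:7]1[CH2:2][C:9](F)=[CH:5][CH2:1][O:8]1`. The diene `[CH2:1]=[CH:5][C:9](=[CH2:2])F` is the same in both, with a fluorine on C9, one of its two inner carbons. Its partner is an aldehyde, `[O:8]=[CH:7]c1ccccc1Cl` in one reaction and `[O:8]=[CH:7]C(F)F` in the other, with C7 and O8 as the carbonyl atoms. C2-C7 forms at the carbon end and C1-O8 forms at the oxygen end, so a six-membered ring closes. C7-O8, C1-C5 and C2-C9 drop to single bonds, and C9-C5 rises to a double bond. What we change is the group on C7, an atom that gains a bond: the 2-chlorophenyl group in one member, the difluoromethyl group in the other.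

The forecaster reasoned that two fluorines one atom away from C7 would drain electron density from the carbonyl. That should make C7 a much better acceptor for C2. The forecaster expected the aryl ring to stabilise its aldehyde by conjugation, and it reasoned that this conjugation would be partly sacrificed at the transition state. The forecaster concluded that the difluoromethyl member would have the lower barrier, and it guessed a size for the gap.

Energies are given in electronic energy at ωB97M-V/def2-TZVP//B3LYP-D3(BJ)/def2-SVP in the gas phase and a barrier is counted from the separated molecules, unless something else is named. The blind forecast that the difluoromethyl member would have the lower barrier holds: the barrier in electronic energy above the separated molecules at ωB97M-V/def2-TZVP//B3LYP-D3(BJ)/def2-SVP in the gas phase for the difluoromethyl member, 18.6 kcal/mol, is lower than that for the 2-chlorophenyl member, 21.6 kcal/mol. On the size of the gap, the blind forecast of 4.0 kcal/mol for the gap by which the difluoromethyl member would lie below the other, both barriers taken in electronic energy above the separated molecules at ωB97M-V/def2-TZVP//B3LYP-D3(BJ)/def2-SVP in the gas phase, came out 1.0 kcal/mol too large, which counts as a hit. In the calculation, the barrier in electronic energy above the separated molecules at ωB97M-V/def2-TZVP//B3LYP-D3(BJ)/def2-SVP in the gas phase of the difluoromethyl member lies 3.0 kcal/mol below that of the 2-chlorophenyl member.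

Now the two transition states. By bond order is meant the Wiberg bond order in the IAO basis, by charge the IAO charge, at B3LYP-D3(BJ)/def2-SVP. The group we changed stands on C7. The bond to ask about next is C2-C7. C2-C7 at the transition state of the difluoromethyl member, 2.01 Å, is shorter than that bond at the transition state of the 2-chlorophenyl member, 2.07 Å. Then we look across the ring at C1-O8. C1-O8 at the transition state of the difluoromethyl member, 2.12 Å, is longer than that bond at the transition state of the 2-chlorophenyl member, 1.97 Å. Take the difluoromethyl member on its own: C2-C7 is further along than C1-O8 at the transition state of the difluoromethyl member. Where does each saddle point sit along its path? The transition state of the 2-chlorophenyl member is central, and the transition state of the difluoromethyl member is early. What about the charges on the reacting atoms? The two members are about the same in the charge on C2, the charge on C1, the charge on C7 and the charge on O8, all at the transition state.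

The step ends in the rings `FC1=CCO[C@@H](c2ccccc2Cl)C1` and `FC1=CCO[C@@H](C(F)F)C1`. For these two, the reaction energy in electronic energy between the separate, relaxed molecules of the two sides at ωB97M-V/def2-TZVP//B3LYP-D3(BJ)/def2-SVP in the gas phase for the 2-chlorophenyl member, -26.5 kcal/mol, is higher than that for the difluoromethyl member, -33.5 kcal/mol. For comparison, the barrier in electronic energy above the separated molecules at B3LYP-D3(BJ)/def2-SVP in the gas phase for the 2-chlorophenyl member, 16.6 kcal/mol, is higher than that for the difluoromethyl member, 12.9 kcal/mol.

Does the C1-O8 distance at the transition state go along with the barrier here?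

In this pair the lower barrier in electronic energy above the separated molecules at ωB97M-V/def2-TZVP//B3LYP-D3(BJ)/def2-SVP in the gas phase goes with the longer C1-O8 distance at the transition state.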